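In `c1coc(/[N:5]=[CH:2]/[CH:9]=[N+:7]=[N-:4])c1>>c1coc(-[n:5]2[n:4][n:7][cH:9][cH:2]2)c1`, the imine nitrogen N5 bears a furan ring, joined at the ring carbon next to the ring oxygen, and the imine carbon C2 bears one hydrogen and the neighbouring carbon C9. As drawn, from left to right, this step is a ring closure of an alpha-diazoimine to a 1,2,3-triazole. C9 also carries one hydrogen and is the carbon of the diazo group: it is double-bonded to the central nitrogen N7, which has the formal positive charge, and N7 is double-bonded to the terminal nitrogen N4, which has the formal negative charge. The atoms N5, C2, C9, N7 and N4 form an open chain, with the furan ring at the N5 end and a bare nitrogen, N4, at the other. The new bond joins the two ends of that chain: N5-N4 forms and closes a five-membered ring. N5-C2 and C9-N7 drop to single bonds, and C2-C9 rises to a double bond. In the product, N5 bears the furan ring, C2 and N4 through three single bonds, and neither N7 nor N4 has a formal charge. Both barriers count from the minimum at the reactant end of the path, at B3LYP-D3(BJ)/def2-SVP, with geometries and harmonic frequencies of that level, as an ideal gas at 298.15 K and 1 atm; in this class one molecule passes through the saddle point. Three terms lead from the electronic barrier to the free energy of activation: zero-point energy, thermal enthalpy, and minus the temperature times the entropy, each as a change. In electronic energy the barrier is 9.4 kcal/mol, in free energy 10.1 kcal/mol: this step's correction comes to +0.7 kcal/mol. By itself the entropy term is +1.4 kcal/mol: on one molecule's way to the saddle point, translation and nearly all rotation stay as they were. Among 38 steps of this class the correction runs from +0.2 kcal/mol to +1.1 kcal/mol in four cases of five, with +0.8 kcal/mol as its median; the step told here lies inside that range. Adding 0.8 kcal/mol to the electronic barrier of each of these steps gave the one in free energy to within 0.6 kcal/mol in at least four cases in five: the margin to keep. This step's own sum, 10.2 kcal/mol, misses the computed 10.1 kcal/mol by 0.1 kcal/mol: inside the margin.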